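Notes on this one, starting from the drawing: `c1cccc(c1)S(=O)(=O)[NH:4][C:8]1([C:6](=O)NO)[CH2:7][CH2:3][O:1][CH2:5][CH2:2]1`

Begin at the phenyl ring, go through the sulfur of the sulfonyl group to N4, then step from N4 to C8. C8 also holds C6, the carbonyl carbon of the hydroxamic acid. Now stay on C8 and walk the six-membered ring: C8-C2-C5-O1-C3-C7 and back to C8, with O1 directly opposite C8. That ring is the moving part. The motion is a tetrahydropyran ring moving out of its chair. Everything outside the ring hangs from C8. OrbMol v2 (a neural network potential) gave both geometries and energies.

The forecaster began with the plain six-membered ether and treated the ring oxygen as roughly neutral, since it removes some torsional and axial hydrogen contacts while its shorter bonds tighten the ring. Attention then turned to C8, and the substituents there were judged to shift the parent values only modestly. The benzenesulfonyl group on N4 seemed to press against the axial hydrogens on C5 and C3, and leaving the chair looked likely to relieve some of that crowding. Two groups on one carbon also appeared to distort the angle at C8, which suggested a slightly strained chair and a somewhat lower crest and twist-boat. A local hydrogen bond between the groups on N4 and C6 was thought likely to survive, as both sit on the same carbon, adding little either way. In the twist-boat the hydrogen on N4 might lean toward O1 for a small extra gain, though the crest still demanded eclipsing along C2-C5 or C3-C7. The forecaster committed to a barrier a little under the parent value and an end form clearly above the start.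

On to the calculation. The potential was built to copy ωB97M-V/def2-TZVPD. C6 on C8 is equatorial and N4 on C8 is axial in the starting chair. A chair with an axial group need not be the lower of the ring's two chairs. From the chair the ring passes to a twist-boat. The total pucker of the ring moves from 0.57 Å through 0.58 Å at the top to 0.80 Å. The scale is gas-phase electronic energy, from the first minimum. The climb out of the chair takes a barrier of 9.5 kcal/mol. One initial conformer underlies the barrier. Counted from the start, the final form is 3.1 kcal/mol higher. The twist-boat has a return barrier of 6.4 kcal/mol.

Time to score the forecast. The guess of 9.8 kcal/mol for the barrier proved 0.3 kcal/mol too high. For end minus start the forecast stood at 4.5 kcal/mol, 1.4 kcal/mol too high. The opposite chair lies beyond this step and was not calculated.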